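`CC(C)/[CH:3]=[S+:2]/[O-:5].C/[CH:9]=[CH:4]\CC#N`

Five atoms, C3, S2, O5, C4 and C9, make up the ring in which the bonds change. As drawn, the reaction is `CC(C)/[CH:3]=[S+:2]/[O-:5].C/[CH:9]=[CH:4]\CC#N>>CC(C)[C@@H:3]1[S:2][O:5][C@H:4](CC#N)[C@@H:9]1C`. As drawn, from left to right, this step is a 1,3-dipolar cycloaddition of a sulfine (a thiocarbonyl oxide) to an alkene. This sulfine has two forms, and this step starts from the one with the larger group on carbon across from the oxygen; its barrier and reaction energy count from that form alone.

In the sulfine, C3 carries the isopropyl group and a double bond to S2, and S2 carries O5; S2 bears a formal positive charge and O5 a formal negative one. In the alkene, a double bond joins C9 and C4; C9 carries a methyl group and C4 a cyanomethyl group, whose cyano group stays outside the ring. Two bonds form, C3-C9 and O5-C4. C3-S2 drops to a single bond, and C9-C4 drops to a single bond. In the product, S2 is bonded to C3 and O5, O5 to C4, C4 to C9 and C9 to C3, which closes a five-membered ring in which S2 and O5 are neighbours and the formal charges are gone. C3, C4 and C9 each carry one hydrogen there and are drawn as stereocentres. With the methyl group as reference, the transition state is endo.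

Two conventions apply to the numbers from here on. Unless something else is named, an energy here is an electronic energy at B3LYP-D3(BJ)/def2-SVP in the gas phase and a barrier is counted from the complex of the two partners. Bond orders are Wiberg bond orders in the IAO basis. Look at the atoms C3 and C9 and the atoms O5 and C4: once 24% of the stretch of the path in which the bonds change lies behind, the electronic energy at B3LYP-D3(BJ)/def2-SVP in the gas phase has come to 11.8 kcal/mol above the complex of the two partners; C3-C9 measures 2.49 Å (bond order 0.14), O5-C4 measures 2.40 Å (0.12).

Where does the transition state lie? The transition state comes at 48% of the stretch of the path in which the bonds change.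

What do C3-C9 and O5-C4 measure at that place? Once 48% of the stretch of the path in which the bonds change lies behind, the electronic energy at B3LYP-D3(BJ)/def2-SVP in the gas phase has come to 16.3 kcal/mol above the complex of the two partners; C3-C9 measures 2.21 Å (bond order 0.40), O5-C4 measures 2.16 Å (0.31).

How high is the barrier? In the calculation the step has a 16.3 kcal/mol barrier at B3LYP-D3(BJ)/def2-SVP in the gas phase, in electronic energy, above the complex of the two partners. Beside it stands a 23.5 kcal/mol barrier at ωB97M-V/def2-TZVP//B3LYP-D3(BJ)/def2-SVP in the gas phase, in electronic energy, above the complex of the two partners.

How far have the two forming bonds come in bond order at the transition state? At the transition state the two forming bonds stand, on average, at 36% of their change in bond order; under 40% counts as early and over 60% as late, so it is early; the per cent of the stretch measures something else, the place on the way. The path runs in one stage.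

Now to C3-C9 and O5-C4 beyond the transition state: once 96% of the stretch of the path in which the bonds change lies behind, the electronic energy at B3LYP-D3(BJ)/def2-SVP in the gas phase has come to 20.0 kcal/mol below the complex of the two partners; C3-C9 measures 1.67 Å (bond order 0.94), O5-C4 measures 1.61 Å (0.87).

From the point at 96% of that stretch the energy has 13.8 kcal/mol yet to fall to the minimum at the product end of the path. The calculation gives a -33.8 kcal/mol reaction energy at B3LYP-D3(BJ)/def2-SVP in the gas phase, in electronic energy, between the minima at the two ends of the path. A basis as small as def2-SVP describes oxidised sulfur poorly. B3LYP-D3(BJ)/def2-SVP puts this step's reaction energy too low: on the same geometries ωB97M-V/def2-TZVP gives -29.3 kcal/mol.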